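`CCCC(C)(C)[C:4]#[CH:7].Cl[B:5](Cl)[Cl:1]>>CCCC(C)(C)/[C:4](=[CH:7]/[Cl:1])[B:5](Cl)Cl`

`CC(C)(OC(F)(F)F)[C:4]#[CH:7].Cl[B:5](Cl)[Cl:1]>>CC(C)(OC(F)(F)F)/[C:4](=[CH:7]/[Cl:1])[B:5](Cl)Cl`

The pair shown is made of two reactions of a single class: each time, from left to right as drawn, a haloboration of an alkyne, boron and the halogen adding to one side over four centres.

The single change between the two structures is one group: the propyl member bears a propyl group where the trifluoromethoxy member bears a trifluoromethoxy group. On the left-hand side of each reaction stand two separate molecules, a terminal alkyne and boron trichloride. In the alkyne, C4 and C7 are joined by a triple bond; C7 carries hydrogen, and C4 carries a carbon that bears two methyl groups and the changed group. In boron trichloride, B5 carries three chlorine atoms, one of them Cl1. On the right-hand side of each reaction stands one molecule, an alkene in which C4 carries B5 with its two remaining chlorine atoms and C7 carries Cl1. In both members, C4-B5 and C7-Cl1 are new bonds, B5-Cl1 is lost, and C4-C7 is drawn as a double bond. The changed group stands further off on both sides, bonded to neither C4 nor C7: the carbon next to C4 lies between them. A chain carbon is the atom attached there in the propyl member; in the trifluoromethoxy member it is an oxygen, which bears a carbon with three fluorine atoms.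

A difference of 1.0 kcal/mol or less is too close to call; above that, the lower reaction energy is the more negative or less positive one; the structures of reactants and products were optimised once, at B3LYP-D3(BJ)/def2-SVP, and both levels use them; either member's reaction energy is a difference between the separate, relaxed molecules of the two sides: right-hand side less left-hand side; the reaction energies compared are electronic ones, for the gas phase.

The propyl member has a reaction energy of -9.0 kcal/mol at B3LYP/def2-SVP, the trifluoromethoxy member one of -12.6 kcal/mol; the trifluoromethoxy member's reaction energy is the lower of the two, by 3.6 kcal/mol.

The reaction energies at B3LYP-D3(BJ)/def2-SVP are -19.2 kcal/mol (the propyl member) and -21.6 kcal/mol (the trifluoromethoxy member): a difference of 2.4 kcal/mol, and the trifluoromethoxy member lies lower.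

The trifluoromethoxy member's reaction energy less the propyl member's equals the energy of an exchange on paper, in which the trifluoromethoxy member's reaction runs forwards and the propyl member's backwards.

The step from B3LYP/def2-SVP to B3LYP-D3(BJ)/def2-SVP changes the reaction energy of the propyl member by -10.2 kcal/mol and that of the trifluoromethoxy member by -9.0 kcal/mol; that takes the difference from -3.6 kcal/mol to -2.4 kcal/mol: a change of 1.2 kcal/mol.

In this class, where 52 pairs of 61 reactions are counted, this change of level shifts a reaction energy by 7.7 kcal/mol and the difference within a pair by 0.5 kcal/mol, median sizes; in eight pairs out of ten the difference changes by at most 1.5 kcal/mol; of 28 pairs with a lower member at B3LYP/def2-SVP, that member is still the lower at B3LYP-D3(BJ)/def2-SVP in 24, the other one in none, and the call is too close in 4; the pairs counted for the class include this pair.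

In the case of one more pair from this class, carry the difference at B3LYP/def2-SVP over unchanged; eight times out of ten the difference at B3LYP-D3(BJ)/def2-SVP lies within 1.5 kcal/mol of that; of the 28 ranked pairs the ranking survives in 24; single reaction energies are shifted at least twice as much, 7.7 kcal/mol against 0.5 kcal/mol in the median; the counts compare one setting with the other and give no verdict on either level.

In this pair the difference changes by 1.2 kcal/mol, within the rule's 1.5 kcal/mol; at B3LYP/def2-SVP as at B3LYP-D3(BJ)/def2-SVP, the lower reaction energy belongs to the trifluoromethoxy member.

How often such an estimate holds was counted on some computed cases of the class; for further cases it may hold less often.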